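What the forecaster could see in this case were the two structures, the bonds that change, the level of theory and the medium; it could see no number of the calculation. The step as drawn is `COC(=O)C[C:5]#[N+:4][S-:1].c1cncc([C:7]#[CH:2])c1>>COC(=O)C[c:5]1[n:4][s:1][cH:2][c:7]1-c1cccnc1`. The step drawn here, read from left to right, is a 1,3-dipolar cycloaddition of a nitrile sulfide to an alkyne. Partner A is `COC(=O)C[C:5]#[N+:4][S-:1]`, which bears S1, N4 and C5, and partner B is `[CH:2]#[C:7]c1cccnc1`, which bears C2 and C7. In partner A the chain runs from S1 through N4 to C5, and C5 carries a methylene group that bears the methyl ester. In partner B, C2 is the terminal alkyne carbon and C7 carries the pyridine ring. Two bonds form, C5-C7 and S1-C2. The drawn product is a five-membered ring of sulfur, nitrogen and three carbons, with the ester-bearing methylene and the pyridine ring on neighbouring ring carbons.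

The forecaster reasoned that a fragile dipole with a small frontier-orbital gap should add to an aryl alkyne with ease. In the forecaster's view, the pyridine ring would lower the acceptor orbital of the alkyne and polarize it. The forecaster expected a barrier somewhat above that of a strongly activated alkyne, because it judged the pyridine ring to be a moderate acceptor. The forecaster pictured the dipole carbon overlapping well with the polarized alkyne. It thought that the large, soft sulfur would reach its partner from a longer distance. It reasoned that sulfur-carbon bonds would be intrinsically longer than carbon-carbon bonds. It inferred a distance for each forming bond, and it expected S1-C2 to be the longer of the two. The forecaster expected a strongly exothermic step, and it concluded that the transition state should be early.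

The account of the calculation begins with the energies. For everything that comes next, barriers are counted from the separated molecules; unless something else is named they are given in electronic energy, in the gas phase, at B3LYP-D3(BJ)/def2-TZVP//B3LYP-D3(BJ)/def2-SVP. On the geometries optimised at B3LYP-D3(BJ)/def2-SVP, the saddle point's and those of the minima on both sides, the barrier in electronic energy above the separated molecules in the gas phase comes to 14.8 kcal/mol at B3LYP/6-31G(d), 8.7 kcal/mol at M06-2X/def2-TZVP and 5.5 kcal/mol at B3LYP-D3(BJ)/def2-TZVP. The blind forecast of 11.0 kcal/mol for the barrier in electronic energy above the separated molecules at B3LYP-D3(BJ)/def2-TZVP//B3LYP-D3(BJ)/def2-SVP in the gas phase came out 5.5 kcal/mol too high. Between the two ends of the step the calculation arrives at a reaction energy in electronic energy between the separate, relaxed molecules of the two sides at B3LYP-D3(BJ)/def2-TZVP//B3LYP-D3(BJ)/def2-SVP in the gas phase that comes to -80.7 kcal/mol.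

The geometry of the saddle point comes next. The optimised structure has C5-C7 at 2.37 Å at the transition state. The forecast of 2.25 Å for C5-C7 came out 0.12 Å too short, which counts as a hit. At the sulfur terminus the same structure has S1-C2 at 2.58 Å. The forecast of 2.55 Å for S1-C2 came out 0.03 Å too short, which counts as a hit. For scale, the path closes with C5-C7 at 1.45 Å at the product end of the path and S1-C2 at 1.72 Å.

With the distances in hand, the discussion can turn to the electrons. The frontier orbitals of the first molecule are the HOMO of partner A at -5.8 eV at B3LYP-D3(BJ)/def2-SVP and the LUMO of partner A at -0.6 eV at B3LYP-D3(BJ)/def2-SVP. Those of the second are the HOMO of partner B at -6.9 eV at B3LYP-D3(BJ)/def2-SVP and the LUMO of partner B at -1.5 eV at B3LYP-D3(BJ)/def2-SVP. Paired across the two molecules, the gap from the HOMO of partner A to the LUMO of partner B at B3LYP-D3(BJ)/def2-SVP, 4.4 eV, is smaller than the gap from the HOMO of partner B to the LUMO of partner A at B3LYP-D3(BJ)/def2-SVP, 6.3 eV. By bond order is meant the Wiberg bond order in the IAO basis, by charge the IAO charge, at B3LYP-D3(BJ)/def2-SVP. Partner A has given up 0.10 e of charge at the transition state, and partner B has taken up 0.10 e of charge at the transition state. Atom by atom, the path opens with S1 with a charge of -0.12 e at the reactant end of the path and arrives at S1 with a charge of 0.06 e at the transition state. The carbon terminus of the dipole opens with C5 with a charge of 0.12 e at the reactant end of the path and arrives at C5 with a charge of 0.13 e at the transition state. On the alkyne, the calculation has C2 with a charge of -0.18 e at the reactant end of the path and then C2 with a charge of -0.20 e at the transition state. Its other carbon shows C7 with a charge of -0.05 e at the reactant end of the path and then C7 with a charge of -0.08 e at the transition state.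

What remains is the look of the transition state. Along the path the bonds change in one stage. The two forming bonds carry a bond order of 0.21 for C5-C7 at the transition state and a bond order of 0.29 for S1-C2. The multiple bonds of the two molecules stand at a bond order of 2.22 for C5-N4 and a bond order of 2.54 for C7-C2. C5-C7 has covered 17% of the way to its product bond order, and S1-C2 has covered 23% of the way to its product bond order. On average the two forming bonds stand at 20% of their change in bond order. As to the position of the saddle point on the path, the blind forecast that the transition state would be early holds: the saddle point is early. On the same geometries the more reliable ωB97M-V/def2-TZVP gives this step a barrier of 7.1 kcal/mol and a reaction energy of -89.5 kcal/mol.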